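`CO/[CH:2]=[CH:1]/[CH:3]=[CH2:4].O=C/[CH:8]=[CH:5]/C(F)(F)F`

Making and breaking bonds here means looking at C4-C5 and C2-C8 in the drawn reaction, `CO/[CH:2]=[CH:1]/[CH:3]=[CH2:4].O=C/[CH:8]=[CH:5]/C(F)(F)F>>CO[C@@H:2]1[CH:1]=[CH:3][CH2:4][C@H:5](C(F)(F)F)[C@H:8]1C=O`. As drawn, from left to right, this step is a Diels-Alder reaction. On the left stand two molecules. The diene `[CH2:4]=[CH:3]/[CH:1]=[CH:2]/OC` is a chain of four carbons, C2, C1, C3 and C4, with double bonds at C1-C2 and C3-C4; C2 carries a methoxy group, and C4 is a methylene end. The methoxy group and C3 are drawn trans across the C1-C2 double bond. The dienophile `O=C/[CH:8]=[CH:5]/C(F)(F)F` has its carbon-carbon double bond between C5 and C8, with a trifluoromethyl group on C5 and a formyl group on C8, and these two groups are also drawn trans. On the right stands one molecule, `CO[C@@H:2]1[CH:1]=[CH:3][CH2:4][C@H:5](C(F)(F)F)[C@H:8]1C=O`, with a six-membered carbon ring. C4-C5 forms and C2-C8 forms, and these two new bonds close the ring. No atom comes away from the molecules; the losses are in the double bonds. C1-C2 drops to a single bond, C4-C3 drops to a single bond, C5-C8 drops to a single bond, and C3-C1 rises to a double bond. In the product, C2, C5 and C8 are drawn as stereocentres, each with one hydrogen, and C8 stands between the other two. C2 bears the methoxy group, C5 the trifluoromethyl group and C8 the formyl group. The geometries come from B3LYP-D3(BJ)/def2-SVP and stay the same at both levels; electronic energies in the gas phase are used throughout; a reaction energy is the difference between the separate, relaxed molecules of the two sides. For this step the calculation gives a reaction energy of -41.1 kcal/mol at M06-2X/def2-TZVP and of -43.5 kcal/mol at ωB97M-V/def2-TZVP, a shift of -2.4 kcal/mol. Among the 4,069 steps counted for this class, the median shift is -2.7 kcal/mol, with eight of ten between -4.1 kcal/mol and -1.8 kcal/mol; this step, one of those counted, lies inside that span. Given a further step of the class, its reaction energy at M06-2X/def2-TZVP less 2.7 kcal/mol stands for the one at ωB97M-V/def2-TZVP, give or take 1.4 kcal/mol, that span's farthest reach from its median; such a margin covers the move from one level to the other and says nothing of the error left at the second. Applied to this step, the rule turns -41.1 kcal/mol into -43.8 kcal/mol (less 2.7 kcal/mol); at ωB97M-V/def2-TZVP the calculation gives -43.5 kcal/mol; the two values lie 0.3 kcal/mol apart, inside the margin.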